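`C[CH2:8][C@H:4](C=O)[N+:9](C)(C)[O-:3]`

The bond H8-O3 has to form, and the bonds H8-C8 and C4-N9 have to break; C8-C4 rises to a double bond. The reactant, `C[CH2:8][C@H:4](C=O)[N+:9](C)(C)[O-:3]`, carries a formally positive N9 with two methyl groups and a formally negative O3, and N9 is bonded to C4. C4 also bears the aldehyde group, and its neighbour C8 bears a methyl group and, among its hydrogens, H8. Taking H8 across to O3 and parting C4 from N9 leaves two molecules: `C/[CH:8]=[CH:4]\C=O`, with the double bond C8-C4 beside the aldehyde group, and `C[N:9](C)[OH:3]`, in which N9 keeps its two methyl groups and O3 carries the former H8.

The saddle point of this step, which has the aldehyde's carbonyl group s-trans to the forming C8-C4 double bond, and the minima on both sides were optimised at B3LYP-D3(BJ)/def2-SVP in the gas phase; every other level is a single point on those geometries. How high is the barrier at the geometry's own level, and how far does the number differ at each of the others? Does the reaction energy differ from level to level as well?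

For the energies that come now, barriers are counted from the reactant at its lowest located minimum; unless something else is named they are given in electronic energy, in the gas phase, at B3LYP-D3(BJ)/def2-SVP. Three other levels stand beside the geometry's own, and the shifts come before the barriers. Taking them one functional after another, set against B3LYP-D3(BJ)/def2-SVP, B3LYP/6-31G(d)//B3LYP-D3(BJ)/def2-SVP raises the barrier, counted from the reactant at its lowest located minimum, by 3.6 kcal/mol, both in electronic energy in the gas phase. Next in the row, set against B3LYP-D3(BJ)/def2-SVP, M06-2X/def2-TZVP//B3LYP-D3(BJ)/def2-SVP raises the barrier, counted from the reactant at its lowest located minimum, by 14.4 kcal/mol, both in electronic energy in the gas phase. At the end of the row, set against B3LYP-D3(BJ)/def2-SVP, ωB97X-D/def2-TZVP//B3LYP-D3(BJ)/def2-SVP raises the barrier, counted from the reactant at its lowest located minimum, by 10.5 kcal/mol, both in electronic energy in the gas phase.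

The barriers themselves stand in the same order of levels, with the geometry's own level at the head. In the calculation, the barrier in electronic energy above the reactant at its lowest located minimum in the gas phase, always with the saddle point and the minima on both sides as optimised at B3LYP-D3(BJ)/def2-SVP, comes to 11.9 kcal/mol at B3LYP-D3(BJ)/def2-SVP, 15.5 kcal/mol at B3LYP/6-31G(d), 26.3 kcal/mol at M06-2X/def2-TZVP and 22.4 kcal/mol at ωB97X-D/def2-TZVP.

Now the energy of the whole step, from the reactant to the two separate products. The geometry's own level gives a 0.3 kcal/mol reaction energy in electronic energy between the separate, relaxed molecules of the two sides at B3LYP-D3(BJ)/def2-SVP in the gas phase. For the next level in the row, the calculation has a -3.8 kcal/mol reaction energy in electronic energy between the separate, relaxed molecules of the two sides at B3LYP/6-31G(d)//B3LYP-D3(BJ)/def2-SVP in the gas phase. The third level in the row brings a 3.9 kcal/mol reaction energy in electronic energy between the separate, relaxed molecules of the two sides at M06-2X/def2-TZVP//B3LYP-D3(BJ)/def2-SVP in the gas phase. The row closes with a 2.3 kcal/mol reaction energy in electronic energy between the separate, relaxed molecules of the two sides at ωB97X-D/def2-TZVP//B3LYP-D3(BJ)/def2-SVP in the gas phase.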